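How high is the barrier when the carbon ring of this molecule folds? The structure is `C(CC[C@@H]1N(/C(NC1)=N/[H])[CH2:3][C@@H:2]1[CH2:1][CH2:7][CH2:8][CH2:4][C@H:5]1[CH3:6])CN1CCN/C1=N\[H]`. Both geometries and energies stem from the neural network potential OrbMol v2. The drawing holds a six-membered carbon ring, traced as C5-C4-C8-C7-C1-C2 and completed by the C2-C5 bond. C1, C7, C8 and C4 are ring methylene groups that carry only hydrogen. C5 carries the methyl group C6. Its neighbour C2 carries the methylene group C3, which joins the ring to a nitrogen of a five-membered cyclic guanidine with an exocyclic imino group. A chain of methylene groups leads from that guanidine ring to a second five-membered cyclic guanidine, also bearing an imino group. Every bond survives the motion, and both ends share one drawing. The step is a cyclohexane ring passing out of its chair. The drawing fixes the configuration at C2 and C5 and leaves the fold of the ring open. What shape does the ring take at each end of the step? Do C6 and C3 stand axial or equatorial in the chair? How much does the puckering of the ring change along the path, and how much energy does the motion cost? From the chair the ring moves to a twist-boat. In the chair, C6 on C5 is equatorial and C3 on C2 is equatorial. The potential stands in for ωB97M-V with def2-TZVPD. The ring's puckering amplitude is 0.56 Å in the chair, 0.58 Å at the top and 0.78 Å in the twist-boat. Barriers start from the first minimum, in gas-phase electronic energy. The step carries a barrier of 8.9 kcal/mol. The barrier comes from a single initial conformer. The end lies 3.5 kcal/mol above the start. The ring then faces a return barrier of 5.4 kcal/mol. The other chair lies beyond this step and was left out.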